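Two bonds have to be made in `COC(=O)[c:5]1[n:3][n:4][cH:7][n:11][n:2]1.c1cncc([C:1]#[CH:10])c1>>COC(=O)[C@@:5]12[N:3]=[N:4][C@@H:7]([N:11]=[N:2]1)[CH:10]=[C:1]2c1cccnc1`: C5-C1 and C7-C10. Both join carbon to carbon, and as drawn no bond is cut outright. The azine `COC(=O)[c:5]1[n:3][n:4][cH:7][n:11][n:2]1` is a six-membered ring with four nitrogen atoms. C5 carries the ester group and C7 a hydrogen, with two nitrogen atoms between them on either side. In the alkyne `[CH:10]#[C:1]c1cccnc1`, C1 carries the pyridine ring and C10 a hydrogen. The old ring has to be redrawn as well. N2-N11 rises to a double bond, as does N3-N4. C5-N2 drops to a single bond, and so do C5-N3, N4-C7 and N11-C7. C1-C10, a triple bond in the alkyne, stands as a double bond in the product.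

The step drawn here, read from left to right, is a Diels-Alder reaction of an azine with an alkyne.

What does it cost to reach the saddle point, and which number deserves the name barrier? Which kind of energy moves that number, and how far? Do the treatment of low modes and the standard state change it?

For what comes next, unless the sentence names something else, read every energy as electronic energy at ωB97M-V/def2-TZVP on geometries from B3LYP-D3(BJ)/def2-SVP in the gas phase and every barrier as measured from the separated molecules. The starting figure for the saddle point is a barrier of 14.0 kcal/mol in electronic energy above the separated molecules at ωB97M-V/def2-TZVP//B3LYP-D3(BJ)/def2-SVP in the gas phase.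

Zero-point energy is the first correction. With it the step shows a barrier of 14.9 kcal/mol in electronic energy with zero-point energy above the separated molecules at ωB97M-V/def2-TZVP//B3LYP-D3(BJ)/def2-SVP in the gas phase.

The enthalpy of activation is the heat that must be taken up, at constant pressure, to carry the separated molecules to the saddle point. Counted that way, the step has a barrier of 14.3 kcal/mol in enthalpy above the separated molecules at ωB97M-V/def2-TZVP//B3LYP-D3(BJ)/def2-SVP in the gas phase.

Free energy is the next kind to try, starting with the harmonic treatment of the vibrations. Here the step has a barrier of 29.4 kcal/mol in free energy (harmonic, 1 atm) above the separated molecules at ωB97M-V/def2-TZVP//B3LYP-D3(BJ)/def2-SVP in the gas phase. A chemist can also read the change directly: going from electronic energy to free energy (harmonic, 1 atm) at B3LYP-D3(BJ)/def2-SVP in the gas phase raises the barrier, counted from the separated molecules, by 15.4 kcal/mol.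

The treatment of the low modes is the next choice. Treated after Grimme, they give a barrier of 29.8 kcal/mol in free energy (low modes after Grimme, 1 atm) above the separated molecules at ωB97M-V/def2-TZVP//B3LYP-D3(BJ)/def2-SVP in the gas phase.

The standard state is the last choice, a reference in concentration in place of one in pressure. The harmonic route then leads to a barrier of 27.5 kcal/mol in free energy (harmonic, 1 M) above the separated molecules at ωB97M-V/def2-TZVP//B3LYP-D3(BJ)/def2-SVP in the gas phase. The route after Grimme leads to a barrier of 27.9 kcal/mol in free energy (low modes after Grimme, 1 M) above the separated molecules at ωB97M-V/def2-TZVP//B3LYP-D3(BJ)/def2-SVP in the gas phase.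

Where does the step lead?

The path ends in a -29.1 kcal/mol reaction energy in electronic energy between the minima at the two ends of the path at B3LYP-D3(BJ)/def2-SVP in the gas phase. The same path has a -32.2 kcal/mol reaction energy in electronic energy between the minima at the two ends of the path at ωB97M-V/def2-TZVP//B3LYP-D3(BJ)/def2-SVP in the gas phase.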